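`COC(=O)[C:7](C#N)=[N+:1]=[N-:5].C1[CH:6]=[CH:2]1`

I start with the ring. Five atoms take part: C7, N1 and N5 from one molecule, C6 and C2 from the other. They close on each other, and the transition state has these reacting atoms in a ring of five, with the ester carbonyl group s-cis to the C7-N1 double bond.

Now the molecules. The first is `COC(=O)[C:7](C#N)=[N+:1]=[N-:5]`. C7 carries a methyl ester group and a cyano group. It is drawn with a double bond to N1, which bears the formal positive charge. N1 is drawn with a double bond to N5, the terminal atom with the formal negative charge. The second molecule is `C1[CH:6]=[CH:2]1`, a ring of three carbons. C6 and C2 share its double bond, and a methylene carbon bridges them.

The product is `COC(=O)[C@:7]1(C#N)[N:1]=[N:5][C@@H:2]2C[C@H:6]12`. I read off what has to happen. C7-C6 forms. N5-C2 forms. C7-N1 drops to a single bond. C6-C2 drops to a single bond. The small carbon ring stays intact and ends up fused to the new ring through C6 and C2. The ester group and the cyano group remain on C7.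

That leaves my questions. Where on the path does the transition state lie? How high is it? Do the two new bonds change together or one after the other?

I need conventions before any number. For what comes next, energies are given in electronic energy at B3LYP-D3(BJ)/def2-SVP in the gas phase, unless something else is named, and a barrier is counted from the complex of the two partners. For the bonds, the bond orders are of Wiberg's kind, in the IAO basis.

I walk the path from the reactant end. I want a point on the climb, and there I look at the two gaps across the ring, carbon to carbon and nitrogen to carbon. In the calculation, 25% into the stretch of the path in which the bonds change, the electronic energy at B3LYP-D3(BJ)/def2-SVP in the gas phase stands at 13.5 kcal/mol above the complex of the two partners; C7-C6 is 2.42 Å long (bond order 0.18), N5-C2 is 2.29 Å long (0.22).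

Next I ask where the top is. As the computed path has it, the transition state comes at 31% of the stretch of the path in which the bonds change. How is that position to be judged against the bond changes themselves? Judged by how far the bond changes have come, the transition state is early.

Now the height. The top of the path corresponds to a barrier of 14.0 kcal/mol in electronic energy above the complex of the two partners at B3LYP-D3(BJ)/def2-SVP in the gas phase. A second level on the same geometry yields a barrier of 17.9 kcal/mol in electronic energy above the complex of the two partners at ωB97M-V/def2-TZVP//B3LYP-D3(BJ)/def2-SVP in the gas phase.

Then the far side of the top. I look at the same two contacts again, and at where the energy stands relative to my zero. On the computed path, 74% into the stretch of the path in which the bonds change, the electronic energy at B3LYP-D3(BJ)/def2-SVP in the gas phase stands at 11.6 kcal/mol below the complex of the two partners; C7-C6 is 1.87 Å long (bond order 0.77), N5-C2 is 1.79 Å long (0.80).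

One question is still open, the order of the two new bonds. I check each one's midpoint of change. For the carbon-carbon contact, C7-C6 reaches half of its change at 50% of the stretch of the path in which the bonds change. For the nitrogen-carbon contact, N5-C2 reaches half of its change at 48% of that stretch. How do they stand at the top itself? At the transition state, N5-C2 and C7-C6 are about equally far along. As for the path as a whole, along the path N5-C2 and C7-C6 change together.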